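Read as drawn, `N#C[C@H:2]([C:3]#[CH:5])[OH:6]>>N#C[CH:2]=[C:3]=[CH:5][OH:6]` places a cyano group, a hydroxyl group and one hydrogen on C2, next to the alkyne carbon C3. In this step a carbon-oxygen bond forms, a carbon-oxygen bond breaks, a carbon-carbon single bond becomes a double bond and a carbon-carbon triple bond becomes a double bond; the steps of its class, steps that start from one molecule, taken from two public data sets and computed anew, all share this pattern of bonds between the same elements. The sorting looks at the changing bonds and at which of them share an atom, at nothing beyond in the molecule; the members hold up to 8 non-hydrogen atoms. The reactant is an open-chain molecule with one stereocentre, C2, and the four groups on that centre are the cyano group, the hydroxyl oxygen O6, the hydrogen and C3. C3 is triply bonded to C5, a terminal carbon that bears one hydrogen. The path from O6 to C5 in the reactant runs through C2 and C3. The step carries the hydroxyl group from one end of this three-carbon chain to the other: O6-C2 breaks and O6-C5 forms. C3-C5 drops to a double bond, and C2-C3 rises to a double bond. At the saddle point the reacting atoms form a ring of four atoms. The product `N#C[CH:2]=[C:3]=[CH:5][OH:6]` is an allene: C3 now stands between two double bonds, C2 bears the cyano group and one hydrogen, and C5 bears the hydroxyl group and one hydrogen. Electronic energies in the gas phase, barriers from the minimum at the reactant end of the path; both levels on geometries from B3LYP-D3(BJ)/def2-SVP. -5.1 kcal/mol: by so much this step's barrier moves from M06-2X/def2-TZVP, 73.3 kcal/mol, to ωB97M-V/def2-TZVP, 68.2 kcal/mol. Its class, 34 steps computed alike, has a median of -5.3 kcal/mol for that change, with eight of ten from -6.0 kcal/mol to -4.7 kcal/mol: this step lies inside that span. The barrier at M06-2X/def2-TZVP with the class's median added came within 0.7 kcal/mol of the barrier at ωB97M-V/def2-TZVP in eight of ten or more of these steps: allow for as much on a next step of the class. Left as it stands, this step's 73.3 kcal/mol at M06-2X/def2-TZVP lies 5.1 kcal/mol from its barrier at ωB97M-V/def2-TZVP; once the median is added the distance is 0.2 kcal/mol (the sum: 68.0 kcal/mol): within the allowance. The 34 steps counted include this step.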